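A: In `C[C:5]1(C)[CH:6]=[CH:2][CH:7]=[C:8](C(F)F)[S:9]1>>C[C:5](C)=[CH:6]/[CH:2]=[CH:7]\[C:8](C(F)F)=[S:9]` one bond has to break, S9-C5, and no pair of atoms that stood apart gets a new bond. The ring as drawn has six atoms: S9, C5, C6, C2, C7 and C8. C5 carries two methyl groups, and C8 carries the difluoromethyl group.

B: And what happens to the other ring bonds?

A: S9-C8 rises to a double bond. C5-C6 rises to a double bond, and C2-C7 rises to a double bond. C6-C2 drops to a single bond, and C7-C8 drops to a single bond.

B: What do we call the step, then?

A: As drawn, from left to right, this step is a six-electron ring opening of a 2H-thiopyran, in which the bond from sulfur to the saturated ring carbon breaks, to an open-chain thiocarbonyl compound with a cis middle double bond.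

B: So the chain runs from C5 through C6, C2 and C7 to C8, with S9 on C8. Where do the structures come from?

A: The saddle point and the minima on both sides were optimised at B3LYP-D3(BJ)/def2-SVP, in the gas phase. Every other level here is a single point on those geometries.

B: Then three things are open. How high is the barrier at the level of the geometries? What does the reaction energy come to? How far do those numbers differ at the other levels?

A: Begin with the level of the geometries.

Barriers are counted from the reactant at its lowest located minimum; unless something else is named they are given in electronic energy, in the gas phase, at B3LYP-D3(BJ)/def2-SVP. The ring opening faces a barrier above the reactant at its lowest located minimum, in electronic energy at B3LYP-D3(BJ)/def2-SVP in the gas phase that comes to 23.0 kcal/mol.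

B: And the open-chain product?

A: It comes with a reaction energy between the reactant and the product, each at its lowest located minimum, in electronic energy at B3LYP-D3(BJ)/def2-SVP in the gas phase that comes to 11.9 kcal/mol.

B: Next, M06-2X/6-31G(d). What does that single point give for the barrier?

A: The calculation arrives at a barrier above the reactant at its lowest located minimum, in electronic energy at M06-2X/6-31G(d)//B3LYP-D3(BJ)/def2-SVP in the gas phase that comes to 29.3 kcal/mol.

B: And for the product?

A: There the ring opening comes with a reaction energy between the reactant and the product, each at its lowest located minimum, in electronic energy at M06-2X/6-31G(d)//B3LYP-D3(BJ)/def2-SVP in the gas phase that comes to 17.1 kcal/mol.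

B: How large is the shift against the level of the geometries?

A: With B3LYP-D3(BJ)/def2-SVP as the reference, M06-2X/6-31G(d)//B3LYP-D3(BJ)/def2-SVP gives a barrier, counted from the reactant at its lowest located minimum, that is 6.3 kcal/mol higher, in electronic energy in the gas phase.

B: Now the other basis set, at M06-2X/def2-TZVP. What comes out for the barrier?

A: This single point gives a barrier above the reactant at its lowest located minimum, in electronic energy at M06-2X/def2-TZVP//B3LYP-D3(BJ)/def2-SVP in the gas phase that comes to 29.9 kcal/mol.

B: And for the product?

A: The open chain comes with a reaction energy between the reactant and the product, each at its lowest located minimum, in electronic energy at M06-2X/def2-TZVP//B3LYP-D3(BJ)/def2-SVP in the gas phase that comes to 17.6 kcal/mol.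

B: And the shift of this barrier?

A: With B3LYP-D3(BJ)/def2-SVP as the reference, M06-2X/def2-TZVP//B3LYP-D3(BJ)/def2-SVP gives a barrier, counted from the reactant at its lowest located minimum, that is 6.9 kcal/mol higher, in electronic energy in the gas phase.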